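The reacting atoms of `[F:2][C:6][F:8].CC(C)O[C:5]#[C:4]c1ccccc1>>CC(C)O[C:5]1=[C:4](c2ccccc2)[C@:6]1([F:2])[F:8]` carry two fluorines on one side and an isopropoxy group and a phenyl ring on the other. As drawn, from left to right, this step is an addition of a singlet carbene to an alkyne (a cyclopropene forms).

One partner is difluorocarbene. Its only carbon, C6, is drawn neutral and with two bonds, one to F2 and one to F8, and it bears no hydrogen. The other partner is an alkyne whose triple bond joins C5 and C4. Neither of these two carbons bears a hydrogen, and the two ends of the triple bond carry different groups. C5 is bonded to the oxygen of the isopropoxy group, and that oxygen is bonded in turn to a carbon bearing two methyl groups. C4 is bonded directly to a carbon of the phenyl ring. One end of the triple bond thus bears an oxygen atom and the other a carbon atom of a six-membered ring.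

The drawn change is confined to three carbons. Two bonds form, C6-C5 and C6-C4, and both start from the carbene carbon. C5-C4 drops from a triple to a double bond. No bond is drawn as breaking, so the two molecules become one and no atom is lost. New in the product is a three-membered ring of C4, C5 and C6 that holds a double bond between C4 and C5. C6 now has four single bonds, two within the ring and two to fluorine, while C5 bears the isopropoxy group and C4 the phenyl ring.

The geometries come from B3LYP-D3(BJ)/def2-SVP; the barriers, electronic energies in the gas phase, count from the complex of the two partners. The two molecules first bind to a complex that lies 6.0 kcal/mol below them at B3LYP-D3(BJ)/def2-SVP; the saddle point lies above that complex and 1.5 kcal/mol below the separated molecules: hence the barriers here count from the complex. Keep basis-set superposition in mind: with a double-zeta basis, partners that sit close use each other's basis functions, so the complex and the saddle point both come out a few kcal/mol too low relative to the separated molecules. At B3LYP-D3(BJ)/def2-SVP this step's barrier is 4.5 kcal/mol, at ωB97M-V/def2-TZVP 8.3 kcal/mol: a move by +3.8 kcal/mol. That move has a median of +3.5 kcal/mol in its class (111 steps computed alike) and runs from +2.4 kcal/mol to +5.5 kcal/mol in eight of ten: this step lies inside that span. The barrier at B3LYP-D3(BJ)/def2-SVP with the class's median added came within 2.0 kcal/mol of the barrier at ωB97M-V/def2-TZVP in eight of ten or more of these steps: allow for as much on a next step of the class. For this step too the sum came within the allowance: 8.0 kcal/mol, 0.3 kcal/mol from its barrier at ωB97M-V/def2-TZVP; without the median added the miss is 3.8 kcal/mol; this step is itself among the 111 steps counted.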